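In `CC(C)/[CH:3]=[S+:1]/[O-:5].[CH:8]#[CH:7]>>CC(C)[C@H:3]1[S:1][O:5][CH:7]=[CH:8]1`, the bonds to be made are C3-C8 and O5-C7, and the bonds that give up bond order are C3-S1, C8-C7 and S1-O5. The step drawn here, read from left to right, is a 1,3-dipolar cycloaddition of a sulfine (a thiocarbonyl oxide) to an alkyne. The sulfine `CC(C)/[CH:3]=[S+:1]/[O-:5]` is a chain of three heavy atoms, C3, S1 and O5: C3 is doubly bonded to S1, S1 is singly bonded to O5, and the drawing places a formal positive charge on S1 and a formal negative charge on O5. C3 carries one hydrogen and an isopropyl group. S1 and O5 carry no substituent. The drawn double bond has a defined geometry, with the isopropyl group and O5 on opposite sides of it. The alkyne `[CH:8]#[CH:7]` is ethyne: C7 and C8 are joined by a triple bond, and each carries one hydrogen and nothing else. The isopropyl group is thus the only substituent on any reacting atom, and it stands on C3, one end of the sulfine chain; O5 is the other end. Across the arrow, C3-C8 forms as a new bond between the carbon bearing the isopropyl group and one alkyne carbon, and O5-C7 forms as a new bond between the oxygen and the other alkyne carbon. C3-S1 drops to a single bond, and C8-C7 drops to a double bond. S1-O5 is drawn as a single bond on both sides of the arrow, and the formal charges on S1 and O5 are gone in the product `CC(C)[C@@H:3]1[CH:8]=[CH:7][O:5][S:1]1`. That product is a neutral ring running from C3 to S1, O5, C7, C8 and back to C3, with sulfur and oxygen bonded to each other and a carbon-carbon double bond between C7 and C8. C3 is now a ring carbon with four different neighbours, namely S1, C8, the isopropyl group and hydrogen, and the product is drawn with a defined configuration there. C7 keeps its hydrogen and now bears O5; C8 keeps its hydrogen and now bears C3. All of these changes belong to one step, with one saddle point on the path between the partners and the product. At that saddle point the reacting atoms form a ring of five atoms. Counted from the complex of the two partners, the energies are electronic, at B3LYP-D3(BJ)/def2-SVP in the gas phase; how far a bond has come is measured by the share made of its change in Wiberg bond order from end to end of the path. The step has a barrier of 18.5 kcal/mol and a reaction energy of -60.4 kcal/mol. The saddle point in numbers: C3-C8 2.18 Å (bond order 0.36) and O5-C7 2.20 Å (bond order 0.29). The 405 steps of its class, computed alike, have a median of 30% for how far the two forming bonds have come at the saddle point, and eight of ten lie between 28% and 31%; here it is 30% on the mean: this step lies at that median. These steps split at their median reaction energy, -57.5 kcal/mol: the more downhill half has its saddle points at a median of 29%, the other half at 30%: within a point of each other: in this class the two halves do not part; this step is of the more downhill half. Its class beside two others computed alike, in the order of their median reaction energies; each gives that median and the median of how far the bonds have come at the saddle points: this step's class, 405 steps: -57.5 kcal/mol, 30%; a transfer of two hydrogens from an amine borane to an imine, 36 steps: -19.1 kcal/mol, 38%; a [1,5]-sigmatropic shift of a silyl group around a cyclopentadiene ring, 152 steps: +1.4 kcal/mol, 51%. Eight of ten or more of the steps of this step's class keep within 2 points of its median; allow for as much on a next step of the class. The def2-SVP basis is too small for the bonds of oxidised sulfur. With the geometries unchanged, a better level, ωB97M-V/def2-TZVP, gives this step a barrier of 25.4 kcal/mol and a reaction energy of -50.0 kcal/mol. At ωB97M-V/def2-TZVP the median reaction energy for this step's class would be about -50 kcal/mol in place of -57.5 kcal/mol.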